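I start with the drawing. `C1C[N+:1]([O-:4])=[CH:5]C1.CC(C)[C:3]#[C:9]C>>CC(C)[C:3]1=[C:9](C)[O:4][N:1]2CCC[C@H:5]21` is the isopropyl member. The nitrone `[O-:4][N+:1]1=[CH:5]CCC1` brings N1, O4 and C5, with N1 and C5 in a five-membered ring. C5 bears one hydrogen. The alkyne `C[C:9]#[C:3]C(C)C` brings C3 and C9. C3 carries the isopropyl group, and C9 carries a methyl group. Two bonds form: C5-C3 and O4-C9. A new five-membered ring closes through N1, O4, C9, C3 and C5.

Now the one change. `C1C[N+:1]([O-:4])=[CH:5]C1.C[C:9]#[C:3]c1ccccn1>>C[C:9]1=[C:3](c2ccccn2)[C@H:5]2CCC[N:1]2[O:4]1` is the 2-pyridyl member, with `C[C:9]#[C:3]c1ccccn1` as the alkyne. The 2-pyridyl group stands on C3, where the isopropyl group stood. The varied group sits directly on an atom that takes a new bond.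

What would that do? The forecaster reasoned that the 2-pyridyl ring would pull the alkyne's empty orbitals closer to the filled orbital of the nitrone. It also expected conjugation with the ring to help the transition state. The forecaster expected the isopropyl group to worsen that orbital match. That group would offer no conjugation, and its branching would add a penalty at C3. The forecaster concluded that the 2-pyridyl member would have the lower barrier. It guessed a size for the gap as well.

Here the level is ωB97M-V/def2-TZVP//B3LYP-D3(BJ)/def2-SVP in the gas phase, energies are told in electronic energy and a barrier is measured from the separated molecules, save where something else is named. The blind forecast that the 2-pyridyl member would have the lower barrier holds: the barrier in electronic energy above the separated molecules at ωB97M-V/def2-TZVP//B3LYP-D3(BJ)/def2-SVP in the gas phase for the 2-pyridyl member, 9.2 kcal/mol, is lower than that for the isopropyl member, 14.7 kcal/mol. As for the size of the gap, the blind forecast of 3.0 kcal/mol for the gap by which the 2-pyridyl member would lie below the other, both barriers taken in electronic energy above the separated molecules at ωB97M-V/def2-TZVP//B3LYP-D3(BJ)/def2-SVP in the gas phase, came out 2.5 kcal/mol too small. With the swap on C3 made, the barrier in electronic energy above the separated molecules at ωB97M-V/def2-TZVP//B3LYP-D3(BJ)/def2-SVP in the gas phase of the 2-pyridyl member lies 5.5 kcal/mol below that of the isopropyl member. A second pair of barriers belongs here. The barrier in electronic energy above the separated molecules at B3LYP-D3(BJ)/def2-SVP in the gas phase for the 2-pyridyl member, 4.2 kcal/mol, is lower than that for the isopropyl member, 10.0 kcal/mol. Then I look to where the step ends. The reaction energy in electronic energy between the separate, relaxed molecules of the two sides at ωB97M-V/def2-TZVP//B3LYP-D3(BJ)/def2-SVP in the gas phase for the 2-pyridyl member, -54.6 kcal/mol, is lower than that for the isopropyl member, -48.1 kcal/mol.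

Now the transition states, one member beside the other. By bond order is meant the Wiberg bond order in the IAO basis, by charge the IAO charge, at B3LYP-D3(BJ)/def2-SVP. The transition state is early in both members. I ask about the bond to the changed carbon, C5-C3, with O4-C9 beside it. At the transition state of the 2-pyridyl member, O4-C9 and C5-C3 are about equally far along. I move on to the broad measures of progress and charge. The two members are about the same in the mean share of their change in bond order that the two forming bonds have made, the charge on O4, the charge on C3 and the synchronicity, all at the transition state. I look at C5 and C9 now. At C5, the isopropyl member shows C5 with a charge of -0.04 e at the transition state of the isopropyl member, and the 2-pyridyl member shows C5 with a charge of -0.02 e at the transition state of the 2-pyridyl member. Then the carbon with the methyl group: the charge on C9 at the transition state of the isopropyl member, 0.01 e, is more negative than that at the transition state of the 2-pyridyl member, 0.06 e.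

Does the charge on C9 at the transition state go along with the barrier here?

In this pair the lower barrier in electronic energy above the separated molecules at ωB97M-V/def2-TZVP//B3LYP-D3(BJ)/def2-SVP in the gas phase goes with the more positive charge on C9 at the transition state.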